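On seeing `CO[C:7]1=[C:6](c2ccncc2)[CH2:3][N:4]=[N:1][CH2:8]1>>CO[C:7]([C:6](c1ccncc1)=[CH2:3])=[CH2:8].[N:4]#[N:1]`, the forecaster thought of a ring that should split two bonds at once. As drawn, from left to right, this step is a retro-Diels-Alder loss of dinitrogen from a 3,6-dihydropyridazine to a diene.

What can be read off the drawing with no calculation at all? The ring has six members. C6 carries the pyridyl ring and C7 carries the methoxy group, and these two atoms share the carbon-carbon double bond of the ring. N1 and N4 share the nitrogen-nitrogen double bond. C3 and C8 are the two methylene ends that link that unit to the alkene carbons. Two bonds break, C3-N4 and C8-N1. C3-C6 and C7-C8 each rise to a double bond, C6-C7 drops to a single bond, and N1-N4 ends as the triple bond of dinitrogen.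

What has to be known next is how much of this must happen before the top of the path is passed. The forecaster reasoned that the loss of so stable a fragment as dinitrogen should make the step strongly downhill. Such a step should have an early transition state, with both breaking bonds stretched only modestly and the ring still largely intact. The forecaster judged the methoxy group a donor and the pyridyl ring an acceptor, and it thought that the pair would ease the barrier somewhat. It guessed a single figure for the barrier from these considerations.

And the two breaking bonds? The forecaster reasoned that two methylene-to-nitrogen bonds should behave nearly alike. A slight asymmetry was expected all the same: the forecaster mistakenly held that the pyridyl ring should spread developing density at C3 better than the methoxy group would at C8 (in each case the group sits on the middle carbon of the allyl unit and cannot spread that density by conjugation), so it concluded that C3-N4 should be marginally more stretched than C8-N1. The forecaster guessed a length for each bond on that reasoning.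

Each of these claims needs its number, and terms come before numbers: the level is PBE0-D3(BJ)/def2-TZVP//B3LYP-D3(BJ)/def2-SVP in the gas phase and the energies are given in electronic energy, unless something else is named; a barrier is counted from the minimum at the reactant end of the path. How high is the top of the path? The calculation gives a barrier in electronic energy above the minimum at the reactant end of the path at PBE0-D3(BJ)/def2-TZVP//B3LYP-D3(BJ)/def2-SVP in the gas phase that comes to 12.1 kcal/mol. The blind forecast of 24.0 kcal/mol for the barrier in electronic energy above the minimum at the reactant end of the path at PBE0-D3(BJ)/def2-TZVP//B3LYP-D3(BJ)/def2-SVP in the gas phase came out 11.9 kcal/mol too high. The energy balance of the whole step is a reaction energy in electronic energy between the minima at the two ends of the path at PBE0-D3(BJ)/def2-TZVP//B3LYP-D3(BJ)/def2-SVP in the gas phase that comes to -31.2 kcal/mol.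

What, then, has happened to each breaking bond at the top? The optimised structures have C3-N4 at 1.50 Å at the reactant end of the path and C3-N4 at 1.73 Å at the transition state. The forecast of 2.08 Å for C3-N4 came out 0.35 Å too long. The same question goes to the second bond. Here the calculation has C8-N1 at 1.51 Å at the reactant end of the path and C8-N1 at 1.93 Å at the transition state. The forecast of 2.02 Å for C8-N1 came out 0.09 Å too long, which counts as a hit. The guess that C3-N4 would be more stretched than C8-N1 did not hold.

Lengths alone leave open how much bonding remains, and that needs its own measure, with its terms stated: charges are IAO charges and bond orders are Wiberg bond orders in the IAO basis, at B3LYP-D3(BJ)/def2-SVP. The two breaking bonds carry a bond order of 0.66 for C3-N4 at the transition state and a bond order of 0.54 for C8-N1. What of the bonds that remain in the carbon chain? The same structure has a bond order of 1.22 for C3-C6, a bond order of 1.28 for C7-C8 and a bond order of 1.42 for C6-C7. The nitrogen pair shows a bond order of 2.34 for N1-N4.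

One question remains: where on the way from ring to fragments does this structure stand? C3-N4 has made 31% of its change in bond order, and C8-N1 has made 43% of its change in bond order. On average the two breaking bonds stand at 37% of their change in bond order. The blind forecast that the transition state would be early holds: this is an early transition state. PBE0-D3(BJ)/def2-TZVP puts this step's reaction energy too high: on the same geometries ωB97M-V/def2-TZVP gives -41.7 kcal/mol.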